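Student: How high is the barrier for `C/[N:5]=[CH:6]/C(O)O.C[CH:7]=O>>C[N:5]([C:7](C)=O)[CH2:6]C(O)O`, and does that number depend on the level of theory?

Tutor: Start with the bonds. C6-H7 forms, N5-C7 forms, C7-H7 breaks, and C6-N5 drops to a single bond. Now read that on the drawing. H7 sits on C7, the carbonyl carbon of the aldehyde, and N5 and C6 are the two ends of the carbon-nitrogen double bond. H7 passes from C7 to C6, and N5 bonds to C7. C7 keeps its oxygen and its methyl group, so the product carries an amide group on N5, beside the methyl group that N5 already had. All four changes belong to the same step, and at the saddle point the reacting atoms N5, C6, H7 and C7 form a ring of four atoms.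

Your question then has two parts. How high is that saddle point? And how far does the number differ from level to level?

The saddle point and the minima on both sides were optimised at B3LYP-D3(BJ)/def2-SVP, and every other level here is a single point on those structures. Unless something else is named, an energy here is an electronic energy at B3LYP-D3(BJ)/def2-SVP in the gas phase, and a barrier is counted from the separated molecules. For the geometry's own level, the calculation gives a 44.2 kcal/mol barrier in electronic energy above the separated molecules at B3LYP-D3(BJ)/def2-SVP in the gas phase.

The next single point yields a 50.7 kcal/mol barrier in electronic energy above the separated molecules at B3LYP/def2-SVP//B3LYP-D3(BJ)/def2-SVP in the gas phase. As a shift, in electronic energy in the gas phase, the change from B3LYP-D3(BJ)/def2-SVP to B3LYP/def2-SVP//B3LYP-D3(BJ)/def2-SVP raises the barrier, counted from the separated molecules, by 6.5 kcal/mol.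

The last single point comes to a 50.8 kcal/mol barrier in electronic energy above the separated molecules at M06-2X/def2-TZVP//B3LYP-D3(BJ)/def2-SVP in the gas phase. Written as a shift in the same way, in electronic energy in the gas phase, the change from B3LYP-D3(BJ)/def2-SVP to M06-2X/def2-TZVP//B3LYP-D3(BJ)/def2-SVP raises the barrier, counted from the separated molecules, by 6.7 kcal/mol.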